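Which groups sit on or next to the reacting atoms in `[CH2:8]=[S+:7][O-:4].CC(=O)c1ccc([C:5]#[CH:3])cc1>>CC(=O)c1ccc([C:5]2=[CH:3][O:4][S:7][CH2:8]2)cc1`? In `[CH2:8]=[S+:7][O-:4]`, C8 is a methylene end with two hydrogens, joined by a double bond to S7. S7 carries a formal positive charge, and O4, its other neighbour, carries a formal negative charge. In `[CH:3]#[C:5]c1ccc(C(C)=O)cc1`, C3 bears one hydrogen and C5 bears a benzene ring, with an acetyl group on that ring para to C5.

As drawn, from left to right, this step is a 1,3-dipolar cycloaddition of a sulfine (a thiocarbonyl oxide) to an alkyne.

What does each molecule bring to the new skeleton? The sulfine brings a chain of three atoms, C8, S7 and O4, with a carbon at one end and an oxygen at the other. The alkyne brings its two carbons, C3 and C5. The acetyl group and the benzene ring hold none of the bonds that change.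

Which end of the chain meets which carbon? Two bonds form. C8-C5 is a new bond from the methylene end to the carbon that bears the benzene ring. O4-C3 is a new bond from the oxygen to the carbon that bears the hydrogen.

What becomes of the bonds already present? C8-S7 drops to a single bond. C5-C3, a triple bond as drawn, stands as a double bond in the product. S7-O4 is drawn as a single bond on both sides.

What is new in the product? It holds a five-membered ring of three carbons, one sulfur and one oxygen, and S7 and O4 carry no formal charge. C5 now bears the benzene ring within that ring, and C3 bears its hydrogen and O4.

On geometries from B3LYP-D3(BJ)/def2-SVP throughout: electronic energies in the gas phase, with barriers from the separated molecules. From M06-2X/def2-TZVP to ωB97M-V/def2-TZVP this step's barrier goes from 23.4 kcal/mol to 23.4 kcal/mol: by 0.0 kcal/mol. The class's own record, 511 steps computed alike: a median move of -0.5 kcal/mol, eight of ten from -1.1 kcal/mol to +0.2 kcal/mol: this step lies inside that span. Between M06-2X/def2-TZVP and ωB97M-V/def2-TZVP the class's median move is small, -0.5 kcal/mol: on a next step of this class computed alike it is the allowance that counts: 0.7 kcal/mol around the barrier at M06-2X/def2-TZVP with the median added, as in eight of ten or more of these steps. This step's own sum, 22.9 kcal/mol, misses its barrier at ωB97M-V/def2-TZVP by 0.5 kcal/mol: within the allowance.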